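The bonds to be made and broken stand in `[O-:8][c:3]1c2c(ccs2)n(c(c1C(=O)NN1CCOCC1)=O)Cc1ccccc1.[CH3:4][Br:6]>>s1ccc2n(Cc3ccccc3)c(=O)c([c:3](c21)[O:8][CH3:4])C(=O)NN1CCOCC1.[Br-:6]`: O8-C4 forms, C4-Br6 breaks. In the substrate O8 is bonded to C3 and bears the formal negative charge; C4 is the methyl carbon of the bromomethane. In the products C4 is bonded to O8, and Br6 stands alone as bromide. As drawn, the step is a displacement of halide from an alkyl halide by an aryloxide.

That can be read off the drawing. An energy cannot, and a careful reader asks what has to be known before quoting one. How high is the saddle point? In which kind of energy? Counted from what? Before any number, the terms: the measure is gas-phase electronic energy, from the separate molecules, where nothing else is named. The origin of both energies and geometries is the neural network potential OrbMol v2.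

How high, then? This step has a barrier that comes to 13.9 kcal/mol in electronic energy above the separated molecules. The path was traced from one starting conformer.

Is that the number to quote? An electronic energy holds no vibrations. What happens once they are counted, and how are the soft ones handled? The treatment of low modes after Grimme gives each vibration an entropy between that of a harmonic oscillator and that of a free rotor, nearer the rotor the softer the vibration, while zero-point energy and enthalpy stay harmonic. With the vibrations counted in this way, the step has a barrier that comes to 25.9 kcal/mol in free energy (298 K, 1 atm, low modes after Grimme) above the isolated molecules. What separates the two kinds of energy? The barrier measured from the separated molecules rises by 12.0 kcal/mol once free energy is used instead of electronic energy.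

A sceptic has a further thing to check: the zero. The substrate and the bromomethane can be taken as two separate molecules, or as the pair they form on the reactant side of the saddle point. What is the barrier for the pair? The same saddle point has a barrier that comes to 23.7 kcal/mol in electronic energy above the two partners' complex. How far apart do the two zeros lie? Counting from the partners' complex instead of the isolated molecules puts 9.8 kcal/mol on the electronic barrier. And for the pair in the other kind of energy? This step has a barrier that comes to 23.8 kcal/mol in free energy above the complex of the two partners. The potential stands in for ωB97M-V with def2-TZVPD.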